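`O=c1o[cH:9][cH:8][cH:5][c:2]1C(F)(F)F.C1CC1[C:3]#[CH:6]>>O=C1O[C@@H:9]2[CH:8]=[CH:5][C@@:2]1(C(F)(F)F)[C:3](C1CC1)=[CH:6]2`

`O=c1o[cH:9][cH:8][cH:5][c:2]1Cl.C1CC1[C:3]#[CH:6]>>O=C1O[C@H:9]2[CH:8]=[CH:5][C@:2]1(Cl)[C:3](C1CC1)=[CH:6]2`

Taken from left to right as drawn, each of the two reactions is a Diels-Alder reaction of a 2-pyrone with an alkyne.

One swap separates the two: the chloro member has a chlorine atom on C2 where the trifluoromethyl member has a trifluoromethyl group. Note to self: everything else in the drawing is written once, for both members. Left-hand side, each member: two separate molecules. The first is the substituted pyrone, a ring that holds a ring oxygen and a carbonyl group. The ring runs from C2, bonded to the carbonyl carbon, through C5 and C8 to C9, bonded to the ring oxygen. The other molecule is cyclopropylacetylene, with C3 as the alkyne carbon carrying the cyclopropyl ring and C6 as the alkyne carbon carrying hydrogen. Right-hand side: a single bicyclic molecule, a carbon ring spanned by a lactone bridge. The new bonds are C2-C3 and C9-C6; as drawn, no bond breaks. The carbonyl carbon and the ring oxygen now form the bridge between C2 and C9. C2-C5 drops to a single bond. C8-C9 drops to a single bond. C5-C8 rises to a double bond. C3-C6 drops to a double bond from the triple bond of the alkyne. The changed group sits directly on C2, an atom whose bonds change, on both sides. On the left C2 has three neighbours: the group, the carbonyl carbon and C5. On the right C3 is its fourth neighbour.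

At neither level is a structure relaxed again: reactants and products stand as optimised at B3LYP-D3(BJ)/def2-SVP; which member has the lower, that is the more negative, reaction energy is said only for differences above 1.0 kcal/mol; gas phase and electronic energy are common to the four reaction energies; a reaction energy is, for both members, the difference between the separate, relaxed molecules of the two sides, left-hand side subtracted from right-hand side.

For the reaction energy at B3LYP-D3(BJ)/def2-SVP the calculation returns -37.6 kcal/mol for the trifluoromethyl member and -36.5 kcal/mol for the chloro member; the trifluoromethyl member's reaction energy is the lower of the two, by 1.1 kcal/mol.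

At ωB97M-V/def2-TZVP the trifluoromethyl member shows a reaction energy of -39.4 kcal/mol, the chloro member one of -38.8 kcal/mol: a difference of 0.6 kcal/mol, too close to call.

The difference, the chloro member's reaction energy less the trifluoromethyl member's, is what a formal exchange would cost or give: the chloro member's reaction forwards together with the trifluoromethyl member's backwards.

The trifluoromethyl member's reaction energy shifts by -1.8 kcal/mol between B3LYP-D3(BJ)/def2-SVP and ωB97M-V/def2-TZVP; the chloro member's shifts by -2.3 kcal/mol; that takes the difference from +1.1 kcal/mol to +0.6 kcal/mol: a change of 0.5 kcal/mol.

For 550 counted pairs from 320 reactions of the class, 0.4 kcal/mol is the median size of a difference's change, 2.0 kcal/mol that of a reaction energy's shift; in eight pairs out of ten the change is 0.9 kcal/mol or less; ranking is possible at B3LYP-D3(BJ)/def2-SVP for 430 pairs: at ωB97M-V/def2-TZVP the ranking comes out the same in 405, opposite in none, too close to call in 25; this pair is one of the pairs counted for the class.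

For one more pair from the class, carry the difference at B3LYP-D3(BJ)/def2-SVP over unchanged; eight times out of ten the difference at ωB97M-V/def2-TZVP lies within 0.9 kcal/mol of that; of the 430 ranked pairs the ranking survives in 405; single reaction energies are shifted at least twice as much, 2.0 kcal/mol against 0.4 kcal/mol in the median; what is measured is the change of level, not the error of either level.

For this pair the rule is off by 0.5 kcal/mol, a miss within the 0.9 kcal/mol that covers eight pairs in ten; at B3LYP-D3(BJ)/def2-SVP the lower reaction energy belongs to the trifluoromethyl member; at ωB97M-V/def2-TZVP the call is too close.

How often such an estimate holds was counted on some computed cases of the class; for further cases it may hold less often.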